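Read as drawn, the two reactions share one aldehyde and one set of reacting atoms. The 2-furyl case is `c1coc(/[CH:3]=[CH:5]/[CH:2]=[CH2:6])c1.FC(F)[CH:9]=[O:7]>>FC(F)[C@H:9]1[C@H:3](c2ccco2)[CH:5]=[CH:2][CH2:6][O:7]1`, and the acetyl case replaces the diene by `[CH2:6]=[CH:2]/[CH:5]=[CH:3]/C(C)=O`. The aldehyde `[O:7]=[CH:9]C(F)F` brings C9, which carries a difluoromethyl group, and the carbonyl oxygen O7. The diene ends in an unsubstituted methylene carbon, C6, at one terminus and in C3 at the other, with C5 and C2 between them. The one group that varies stands on C3 itself, an atom that gains a bond. As drawn, C3-C9 forms and C6-O7 forms, closing a ring of six atoms. Along the way C3-C5 and C2-C6 drop to single bonds, C5-C2 rises to a double bond, and C9-O7 drops to a single bond.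

From the structures the forecaster reasoned that C3 would push electron density into C9. The forecaster argued that a 2-furyl ring would release electron density into the diene and lower the barrier. An acetyl group would pull electron density out of the diene and make C3 a poorer nucleophile. The forecaster judged that an acetyl diene and an already electron-poor aldehyde would be a mismatched pair. The forecaster concluded that the 2-furyl member would have the lower barrier and guessed a size for the gap.

The setting, unless another is named: electronic energy, ωB97M-V/def2-TZVP//B3LYP-D3(BJ)/def2-SVP, the gas phase, with a barrier measured from the separated molecules. The members are compared by their exo transition states, and the endo ones are left out. Now the order of the two members. The blind forecast that the 2-furyl member would have the lower barrier does not hold: the barrier in electronic energy above the separated molecules at ωB97M-V/def2-TZVP//B3LYP-D3(BJ)/def2-SVP in the gas phase for the 2-furyl member, 22.9 kcal/mol, is higher than that for the acetyl member, 19.9 kcal/mol. The size of the gap comes next: the blind forecast of 4.0 kcal/mol for the gap by which the 2-furyl member would lie below the other, both barriers taken in electronic energy above the separated molecules at ωB97M-V/def2-TZVP//B3LYP-D3(BJ)/def2-SVP in the gas phase, came out 7.0 kcal/mol too large. Across the change of group, the barrier in electronic energy above the separated molecules at ωB97M-V/def2-TZVP//B3LYP-D3(BJ)/def2-SVP in the gas phase of the acetyl member lies 3.0 kcal/mol below that of the 2-furyl member.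

What do the two transition states look like? Charges are IAO charges and bond orders are Wiberg bond orders in the IAO basis, at B3LYP-D3(BJ)/def2-SVP. The bond at the atom bearing the group is the one to ask about: the optimised structures have C3-C9 at 2.16 Å at the transition state of the 2-furyl member and C3-C9 at 2.13 Å at the transition state of the acetyl member. At the methylene end, C6-O7 at the transition state of the 2-furyl member, 1.95 Å, is shorter than that bond at the transition state of the acetyl member, 1.99 Å. C6-O7 and C3-C9 are about equally far along at the transition state of the 2-furyl member. On the position of each saddle point along the path, the transition state of the 2-furyl member is central, while the transition state of the acetyl member is early.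

The charges come next. At the atom bearing the group, the charge on C3 at the transition state of the 2-furyl member, -0.17 e, is more positive than that at the transition state of the acetyl member, -0.21 e. Its new partner carries 0.10 e on C9 at the transition state of the 2-furyl member and 0.12 e on C9 at the transition state of the acetyl member. At the other new bond, the two members are about the same in the charge on C6 and the charge on O7, all at the transition state.

Where does the step end? The reaction energy in electronic energy between the separate, relaxed molecules of the two sides at ωB97M-V/def2-TZVP//B3LYP-D3(BJ)/def2-SVP in the gas phase for the acetyl member, -29.7 kcal/mol, is lower than that for the 2-furyl member, -27.7 kcal/mol. A final pair of barriers closes the account: the barrier in electronic energy above the separated molecules at B3LYP-D3(BJ)/def2-SVP in the gas phase for the acetyl member, 13.1 kcal/mol, is lower than that for the 2-furyl member, 16.0 kcal/mol.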